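`CO[C:3]([C:8](C)=[CH2:1])=[CH2:6].[CH2:4]=[O:2]`

Two new bonds have to be made: C6-C4 forms between a methylene end of `[CH2:1]=[C:8](C)[C:3](=[CH2:6])OC` and the carbon of `[CH2:4]=[O:2]`, and C1-O2 forms between the other methylene end and the oxygen. Within the four-carbon chain, C6-C3 drops to a single bond, C8-C1 drops to a single bond, and C3-C8 rises to a double bond. In the carbonyl partner, C4-O2 drops to a single bond. The product `CO[C:3]1=[C:8](C)[CH2:1][O:2][CH2:4][CH2:6]1` is a six-membered ring that holds one oxygen atom, with the methoxy group on C3 and the methyl group on C8. How high is the saddle point of this step, and how does the answer depend on the quantity that is quoted? A convention comes before any value: energies are given in electronic energy at ωB97M-V/def2-TZVP//B3LYP-D3(BJ)/def2-SVP in the gas phase, unless something else is named, and a barrier is counted from the separated molecules. On this footing the calculation gives a 21.1 kcal/mol barrier in electronic energy above the separated molecules at ωB97M-V/def2-TZVP//B3LYP-D3(BJ)/def2-SVP in the gas phase. The kinds of energy are then taken in turn. With vibrational zero-point terms included, the result is a 23.6 kcal/mol barrier in electronic energy with zero-point energy above the separated molecules at ωB97M-V/def2-TZVP//B3LYP-D3(BJ)/def2-SVP in the gas phase. Thermal terms lead to a 22.5 kcal/mol barrier in enthalpy above the separated molecules at ωB97M-V/def2-TZVP//B3LYP-D3(BJ)/def2-SVP in the gas phase. The free energy of activation is the free energy of the saddle point counted from that of the molecules at the start. For this step it comes out as a 35.0 kcal/mol barrier in free energy (harmonic, 1 atm) above the separated molecules at ωB97M-V/def2-TZVP//B3LYP-D3(BJ)/def2-SVP in the gas phase. What does another treatment of the low modes give? The computed answer is a 34.9 kcal/mol barrier in free energy (low modes after Grimme, 1 atm) above the separated molecules at ωB97M-V/def2-TZVP//B3LYP-D3(BJ)/def2-SVP in the gas phase. A change of standard state yields a 33.1 kcal/mol barrier in free energy (harmonic, 1 M) above the separated molecules at ωB97M-V/def2-TZVP//B3LYP-D3(BJ)/def2-SVP in the gas phase. Both changes at once yield a 33.0 kcal/mol barrier in free energy (low modes after Grimme, 1 M) above the separated molecules at ωB97M-V/def2-TZVP//B3LYP-D3(BJ)/def2-SVP in the gas phase. Next comes the level of theory: with the saddle point and the minima on both sides kept as optimised at B3LYP-D3(BJ)/def2-SVP, the barrier in electronic energy above the separated molecules in the gas phase comes to 15.3 kcal/mol at B3LYP-D3(BJ)/def2-SVP, 20.8 kcal/mol at M06-2X/6-311+G(d,p), 14.5 kcal/mol at PBE0-D3(BJ)/def2-TZVP, 18.5 kcal/mol at ωB97X-D/def2-SVP and 21.1 kcal/mol at ωB97M-V/def2-TZVP. Seen as shifts, set against B3LYP-D3(BJ)/def2-SVP, M06-2X/6-311+G(d,p)//B3LYP-D3(BJ)/def2-SVP raises the barrier, counted from the separated molecules, by 5.5 kcal/mol, both in electronic energy in the gas phase. Likewise, set against B3LYP-D3(BJ)/def2-SVP, ωB97X-D/def2-SVP//B3LYP-D3(BJ)/def2-SVP raises the barrier, counted from the separated molecules, by 3.2 kcal/mol, both in electronic energy in the gas phase. For the third functional, set against B3LYP-D3(BJ)/def2-SVP, PBE0-D3(BJ)/def2-TZVP//B3LYP-D3(BJ)/def2-SVP moves the barrier, counted from the separated molecules, by 0.7 kcal/mol, which counts as about the same, both in electronic energy in the gas phase. The medium remains, and two solvents are each described by two continuum models. For the first solvent, going from the gas phase to a conductor-like polarizable continuum model of toluene at B3LYP-D3(BJ)/def2-SVP, in electronic energy, moves the barrier, counted from the separated molecules, by 0.7 kcal/mol, which counts as about the same. In its other description, going from the gas phase to the SMD (solvation model based on density) continuum model of toluene at B3LYP-D3(BJ)/def2-SVP, in electronic energy, lowers the barrier, counted from the separated molecules, by 1.8 kcal/mol. For the second solvent, going from the gas phase to a conductor-like polarizable continuum model of acetonitrile at B3LYP-D3(BJ)/def2-SVP, in electronic energy, lowers the barrier, counted from the separated molecules, by 1.3 kcal/mol. Finally, going from the gas phase to the SMD (solvation model based on density) continuum model of acetonitrile at B3LYP-D3(BJ)/def2-SVP, in electronic energy, lowers the barrier, counted from the separated molecules, by 2.4 kcal/mol.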